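What can be said about this barrier before anything is computed for this molecule? The place to begin is the drawing. The reactant is `[H]/N=[C:1](\[C:7](N)=[CH:8]/N)[NH:2]N`, an open chain. C1 carries an imine nitrogen, the hydrazine nitrogen N2 and the carbon C7. C7 carries an amino group and is drawn with a double bond to C8, which holds one hydrogen and an amino group of its own. The product is `[H]/N=[C:1]1\[C-:7](N)[C@H:8](N)[N@@H+:2]1N`. In it N2 is joined to C8, so a four-membered ring of C1, C7, C8 and N2 has closed. N2 is now drawn with a positive formal charge and C7 with a negative one. N2-C8 forms, and C7-C8 drops to a single bond. The reacting atoms form a ring of four atoms at the transition state.

A chemist with only these drawings in hand can look for relatives that have been through the same ring closure. What makes a relative?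

The class is defined by the bonds that form and change their bond order (N2-C8 forms, and C7-C8 and C1-C7 change their bond order), by one reactant molecule and by the RGD1 data set, computed anew at B3LYP-D3(BJ)/def2-SVP; nothing else is shared by rule. The numbers of the class are counted over 33 of the reactions of this class from the RGD1 data set that we have computed anew, drawn by lot, each with a path of our own that joins its two ends.

The geometry comes ahead of the energies. How close does N2 have to come to C8 at the top of the path? Among the relatives the spread runs from a 10th-percentile N2-C8 length of 1.74 Å at the transition states of the class to a 90th-percentile N2-C8 length of 1.94 Å. From these relatives a figure can be set down for our molecule, and the class card's estimate of 1.84 Å for N2-C8 at the transition state, made without this reaction, came out 0.21 Å too short. The optimised saddle point itself has N2-C8 at 2.05 Å at the transition state. As for where that point lies between the two ends, this is a central transition state.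

Now to the cost of the climb, and a word on conventions is needed here: what follows is electronic energy at ωB97M-V/def2-TZVP on geometries from B3LYP-D3(BJ)/def2-SVP in the gas phase wherever nothing else is named, with each barrier counted from the minimum at the reactant end of the path. How high do the relatives sit? The anchor is a median barrier of the class of 62.9 kcal/mol in electronic energy above the minimum at the reactant end of the path. Toward the easy end of the set stands a 10th-percentile barrier of the class of 50.2 kcal/mol. The ring closures of the set also end high, with a median reaction energy of the class of 52.7 kcal/mol in electronic energy.

How much trust does such a borrowed number deserve? Tested on its own set, the card shows a mean absolute error of 12.5 kcal/mol for the card's own estimate of the barrier in electronic energy (the median of the other members), each member left out in turn. Counted another way, for 9% of the members the left-out estimate lies within two kcal/mol of the calculated barrier.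

What did the card say for our open chain, and how did that figure compare with the result? Here the class card's estimate of 64.0 kcal/mol for the barrier in electronic energy above the minimum at the reactant end of the path at ωB97M-V/def2-TZVP//B3LYP-D3(BJ)/def2-SVP in the gas phase, made without this reaction, came out 9.7 kcal/mol too high. For the ring closure of this molecule the calculation finds a barrier of 54.3 kcal/mol in electronic energy above the minimum at the reactant end of the path at ωB97M-V/def2-TZVP//B3LYP-D3(BJ)/def2-SVP in the gas phase. Where does the charged four-membered ring end up relative to the open chain? The two minima are separated by a reaction energy of 43.1 kcal/mol in electronic energy between the minima at the two ends of the path at ωB97M-V/def2-TZVP//B3LYP-D3(BJ)/def2-SVP in the gas phase.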